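Two methyl groups sit on the oxygen of the one molecule, and a methyl and an ethyl group sit on the imine carbon of the other, in the step drawn as `C[O:9][CH3:8].[H]/[N:7]=[C:5](/C)CC>>CC[C:5](C)([NH:7][CH3:8])[O:9]C`. The bonds that change in this step: a carbon-nitrogen bond forms, a carbon-oxygen bond forms, a carbon-oxygen bond breaks and a carbon-nitrogen double bond becomes a single bond; the members of its class, steps that start from two molecules, drawn from a public data set and recomputed here, share this pattern. Of a structure only the changing bonds, and which of them have an atom in common, decide on membership; 10 non-hydrogen atoms is the largest member's size. The oxygen partner is dimethyl ether, `C[O:9][CH3:8]`: O9 bears the methyl carbon C8 and a second methyl group, and C8 carries three hydrogens. The other partner is an imine, `[H]/[N:7]=[C:5](/C)CC`: C5 bears its methyl and ethyl groups and is doubly bonded to N7, whose only substituent is a hydrogen. Two bonds form and one breaks. C8-O9 breaks, and the two ends of that bond are taken up by the two ends of the imine: N7-C8 forms at the nitrogen, C5-O9 forms at the carbon, and C5-N7 drops to a single bond. At the saddle point the reacting atoms C5, N7, C8 and O9 form a ring of four atoms. In the product, `CC[C:5](C)([NH:7][CH3:8])[O:9]C`, C5 bears a methoxy group and a nitrogen, and N7 bears the methyl group gained from the ether beside its hydrogen. Barriers from the separated molecules, in electronic energy, in the gas phase, on geometries optimised at B3LYP-D3(BJ)/def2-SVP. 79.2 kcal/mol at B3LYP/def2-SVP, 72.6 kcal/mol at B3LYP-D3(BJ)/def2-SVP: this step's barrier moves by -6.6 kcal/mol between the two. The class's own record, 70 steps computed alike: a median move of -5.7 kcal/mol, eight of ten from -7.2 kcal/mol to -4.4 kcal/mol: this step lies inside that span. For a next step of this class computed alike, add the class's median to its barrier at B3LYP/def2-SVP and allow 1.5 kcal/mol either way for the barrier at B3LYP-D3(BJ)/def2-SVP: eight of ten or more of the counted steps lay inside. If nothing is added, this step's barrier at B3LYP/def2-SVP is 6.6 kcal/mol off the one at B3LYP-D3(BJ)/def2-SVP; the sum with the median, 73.5 kcal/mol, is 0.9 kcal/mol off, within the allowance. This step is itself among the 70 steps counted.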